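The forecaster saw the two drawn molecules, the list of bonds that change, the method and the medium; it saw no energy, no length and no bond order. The reaction is `N[CH2:4]/[N:1]=[CH:5]\O.[NH:9]=[CH2:8]>>N/[CH:4]=[N:1]\[CH:5](O)[CH2:8][NH2:9]`, and partner A is `[CH2:8]=[NH:9]`, which bears C8 and N9, and partner B is `N[CH2:4]/[N:1]=[CH:5]\O`, which bears N1, C4, C5 and H4. Read off the structures, the step moves one hydrogen and joins two carbons. C4-H4 breaks, N9-H4 forms, and C5-C8 forms as the new carbon-carbon bond. Within partner B the double bond drawn between N1 and C5 is drawn in the product between C4 and N1, and the double bond of partner A is drawn single in the product. C4 carries an amino group and C5 carries a hydroxyl group. At the transition state the reacting atoms H4, C4, N1, C5, C8 and N9 form a ring of six atoms.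

From these structures the forecaster pictured a cyclic transfer with the hydrogen in flight between carbon and nitrogen. The forecaster reasoned that the amino group on C4 would help the hydrogen to leave and would stabilise the double bond emerging at C4. It reasoned, mistakenly, that the hydroxyl group on C5 should suit that carbon for attack on the methylene carbon of the imine, when in fact this pi donor makes N1, not C5, the nucleophilic end of their double bond; it also reasoned that N9 would take up the hydrogen readily. The forecaster argued that the step trades a pi bond for a carbon-carbon sigma bond, so it expected a release of energy that would pull the barrier down. It expected a cost to remain for reorganising two molecules into the cyclic array, and its guessed barrier weighed the one against the other. For the geometry, the forecaster assumed that the two partial bonds to the moving hydrogen would be of like length, each stretched beyond a normal bond. The forecaster judged that such a hydrogen, held evenly between its two partners, should mark a central transition state.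

The geometry comes before the energies. In the optimised reactant the bond that gives up the hydrogen is an ordinary one, with C4-H4 at 1.11 Å at the reactant end of the path. The saddle point has C4-H4 at 1.51 Å at the transition state. On this bond, the forecast of 1.32 Å for C4-H4 was 0.19 Å too short. The receiving nitrogen stands close to the hydrogen, and the same structure shows N9-H4 at 1.20 Å, against N9-H4 at 1.02 Å at the product end of the path. The blind forecast of 1.36 Å for N9-H4 at the transition state was 0.16 Å too long. The carbon-carbon contact appears as C5-C8 at 2.30 Å. The saddle point is characterised by a single imaginary frequency of 1017i cm-1, and of the stretching of the three forming and breaking bonds in the imaginary mode, C4-H4 makes up 58%.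

How far has each bond come at this point? A convention is needed here: by bond order is meant the Wiberg bond order in the IAO basis, by charge the IAO charge, at B3LYP-D3(BJ)/def2-SVP. For the bond being given up, C4-H4 has made 64% of its change in bond order at the transition state, and for the bond to nitrogen, N9-H4 has made 62% of its change in bond order. For the bond between the carbons, C5-C8 has made 28% of its change in bond order. The calculation also finds that on average the three forming and breaking bonds stand at 52% of their change in bond order. As to where the saddle point lies between the two ends, the blind forecast that the transition state would be central holds: the transition state is central.

What remains is the height of the saddle point. For the energies, what follows is electronic energy at ωB97M-V/def2-TZVP on geometries from B3LYP-D3(BJ)/def2-SVP in the gas phase wherever nothing else is named, with each barrier counted from the separated molecules. The cost can be divided between the two molecules, and the 5.0 kcal/mol of electronic energy to distort partner A, the 39.7 kcal/mol of electronic energy to distort partner B and the electronic interaction energy of -22.1 kcal/mol between them add up to the barrier of 22.6 kcal/mol in electronic energy above the separated molecules at B3LYP-D3(BJ)/def2-SVP in the gas phase. With a second functional the structure gives a barrier in electronic energy above the separated molecules at M06-2X/def2-TZVP//B3LYP-D3(BJ)/def2-SVP in the gas phase that comes to 30.3 kcal/mol. The reference method yields a barrier in electronic energy above the separated molecules at ωB97M-V/def2-TZVP//B3LYP-D3(BJ)/def2-SVP in the gas phase that comes to 32.7 kcal/mol. Against that value, the blind forecast of 27.0 kcal/mol for the barrier in electronic energy above the separated molecules at ωB97M-V/def2-TZVP//B3LYP-D3(BJ)/def2-SVP in the gas phase was 5.7 kcal/mol too low.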